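Which bonds have to be broken in `C[C:2]1(C)[NH:6][CH:1](O)[CH2:7]1>>C[C:2](C)=[NH:6].O[CH:1]=[CH2:7]`? C2-C7 and C1-N6, and those two are all that break. Steps of two public data sets, computed anew, with the same pattern of forming, breaking and order-changing bonds between the same elements make up its class. Start with what you have on the left. The reactant, `C[C:2]1(C)[CH2:7][CH:1](O)[NH:6]1`, is an azetidine, a saturated ring of four atoms: one nitrogen and three carbons. Walk round it with me. N6 carries one hydrogen and is joined to C1 and to C2. C1 carries a hydroxyl group and one hydrogen. C2 carries two methyl groups and no hydrogen. C7 is a methylene carbon, and it links C1 to C2. What does that make of the two bonds that break? They share no atom: C2-C7 lies on one side of the ring and C1-N6 on the other. Cutting them splits the ring into two pairs of ring atoms, with C2 still on N6 and C1 still on C7. Does a bond form between atoms that were apart? No: C1-C7 and C2-N6 are already there in the reactant, each as a single bond. C1-C7 rises to a double bond, and C2-N6 rises to a double bond. Does a hydrogen change its place? As drawn, none does. Are there formal charges? None on either side. What stands on the right, then? Two neutral molecules: `C[C:2](C)=[NH:6]`, the imine of acetone, with a new double bond from C2 to N6; and `[CH2:7]=[CH:1]O`, vinyl alcohol, with a new double bond from C1 to a methylene end at C7. Both barriers are electronic energies in the gas phase, counted from the minimum at the reactant end of the path, on geometries from B3LYP-D3(BJ)/def2-SVP. This step's barrier is 68.8 kcal/mol at B3LYP/def2-SVP and 67.9 kcal/mol at B3LYP-D3(BJ)/def2-SVP: it moves by -0.9 kcal/mol. Its class, 85 steps computed alike, has a median of -0.5 kcal/mol for that change, with eight of ten from -0.8 kcal/mol to +0.1 kcal/mol: this step lies under the lower end of that span. The class's median move, -0.5 kcal/mol, is small: what counts on a next step of this class computed alike is the allowance: the barrier at B3LYP/def2-SVP with the median added came within 0.6 kcal/mol of the barrier at B3LYP-D3(BJ)/def2-SVP in eight of ten or more of these steps. This step's own sum, 68.3 kcal/mol, misses its barrier at B3LYP-D3(BJ)/def2-SVP by 0.4 kcal/mol: within the allowance; the allowance is the longer of the span's two sides, so a step beyond the span's nearer end can still lie within the allowance; taken as it is, the barrier at B3LYP/def2-SVP misses that at B3LYP-D3(BJ)/def2-SVP by 0.9 kcal/mol; this step is one of the 85 steps counted.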